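Look first at what sits on the reacting atoms. In `CO[C:8]1=[CH:7][CH:2]=[CH:5]C1` the ring carbon C8 carries a methoxy group, and C8, C7, C2 and C5 make up the diene of a five-membered ring. In `[CH2:6]=[C:1](Cl)C=O` the carbon C1 bears a chlorine and a formyl group, while C6 is a plain methylene end. The bonds C8-C6 and C5-C1 form, and the product is `CO[C@]12C=C[C@H](C1)[C@](Cl)(C=O)C2`. At the transition state the reacting atoms form a ring of six atoms, in the exo shape, with the formyl group s-cis to the C1-C6 double bond.

How high should the climb be? The forecaster reasoned that the methoxy group pushes electron density into the diene. It reasoned that formyl group and chlorine make the alkene electron-poor, so that the frontier orbitals would lie close and the climb would stay low for a cycloaddition. The forecaster thought that joining C8 to C6 is the less polarized way to pair the ends and should cost a little extra. For the reaction energy it expected a strongly downhill value from trading two pi bonds for two sigma bonds, which should be tempered by the cost of the bicyclic frame.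

Now you need a convention: the level is ωB97M-V/def2-TZVP//B3LYP-D3(BJ)/def2-SVP in the gas phase and the energies are given in electronic energy, unless something else is named; a barrier is counted from the separated molecules. For this saddle point the calculation finds a barrier of 12.1 kcal/mol in electronic energy above the separated molecules at ωB97M-V/def2-TZVP//B3LYP-D3(BJ)/def2-SVP in the gas phase. On the height of the climb, the blind forecast of 13.0 kcal/mol for the barrier in electronic energy above the separated molecules at ωB97M-V/def2-TZVP//B3LYP-D3(BJ)/def2-SVP in the gas phase lies 0.9 kcal/mol over the calculated value and counts as a hit. The blind forecast of -34.0 kcal/mol for the reaction energy in electronic energy between the separate, relaxed molecules of the two sides at ωB97M-V/def2-TZVP//B3LYP-D3(BJ)/def2-SVP in the gas phase lies 5.4 kcal/mol under the calculated value.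

What happens when you change the kind of energy? With zero-point energy you get a barrier of 13.7 kcal/mol in electronic energy with zero-point energy above the separated molecules at ωB97M-V/def2-TZVP//B3LYP-D3(BJ)/def2-SVP in the gas phase. The enthalpy version is a barrier of 13.0 kcal/mol in enthalpy above the separated molecules at ωB97M-V/def2-TZVP//B3LYP-D3(BJ)/def2-SVP in the gas phase. Next comes a barrier of 27.4 kcal/mol in free energy (harmonic, 1 atm) above the separated molecules at ωB97M-V/def2-TZVP//B3LYP-D3(BJ)/def2-SVP in the gas phase. What is the treatment of low modes after Grimme? Each vibration's entropy is placed between that of a harmonic oscillator and that of a free rotor, closer to the rotor the softer the vibration, while zero-point energy and enthalpy stay harmonic. Treated that way, the same saddle point has a barrier of 27.7 kcal/mol in free energy (low modes after Grimme, 1 atm) above the separated molecules at ωB97M-V/def2-TZVP//B3LYP-D3(BJ)/def2-SVP in the gas phase. Changing the standard state as well leaves you with a barrier of 25.8 kcal/mol in free energy (low modes after Grimme, 1 M) above the separated molecules at ωB97M-V/def2-TZVP//B3LYP-D3(BJ)/def2-SVP in the gas phase.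

And from where do you count? The two partners can form a complex, and from there the computed value is a barrier of 18.1 kcal/mol in electronic energy above the complex of the two partners at ωB97M-V/def2-TZVP//B3LYP-D3(BJ)/def2-SVP in the gas phase.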